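Student: What happens to the barrier of the step `O=[C:9]=[C:2](Cl)Cl.CCC(=O)C(C)(C)[C:6]#[CH:8]>>CCC(=O)C(C)(C)[C:6]1=[CH:8][C:2](Cl)(Cl)[C:9]1=O` between two kinds of calculation, and what should I allow for on a next step of this kind?

Tutor: Two bonds have to be made: C2-C8, from the carbon with the two chlorine atoms to the end carbon of the alkyne, and C9-C6, from the carbon with the oxygen to the inner alkyne carbon. The step drawn here, read from left to right, is a [2+2] cycloaddition of a ketene with an alkyne to a cyclobutenone. In the ketene, C9 carries the oxygen and is doubly bonded to C2. In the alkyne, C8 carries the terminal hydrogen, while C6 is attached to a carbon bearing two methyl groups and a propanoyl group. As drawn, C2-C9 drops to a single bond, and the triple bond C6-C8 becomes a double bond. New in the product is a four-membered ring of carbon atoms, with a ring ketone at C9 and a dichlorinated ring carbon at C2. The geometries come from B3LYP-D3(BJ)/def2-SVP; the barriers, electronic energies in the gas phase, count from the separated molecules. -9.3 kcal/mol: by so much this step's barrier moves from B3LYP/def2-SVP, 18.9 kcal/mol, to B3LYP-D3(BJ)/def2-SVP, 9.6 kcal/mol. Computed alike, 102 steps of its class show a median move of -6.8 kcal/mol; the middle eight tenths reach from -9.3 kcal/mol to -4.7 kcal/mol: this step lies at the lower edge of that span. For a next step computed alike, put the B3LYP-D3(BJ)/def2-SVP barrier at the B3LYP/def2-SVP barrier plus the class's median, allowance 2.5 kcal/mol: of the steps counted, eight of ten or more bear that out. Taken as it is, this step's barrier at B3LYP/def2-SVP misses the one at B3LYP-D3(BJ)/def2-SVP by 9.3 kcal/mol; after the median is added the sum, 12.1 kcal/mol, stands 2.5 kcal/mol away, within the allowance. This step belongs to the 102 steps counted.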